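`C/[N:9]=[CH:8]/[CH:5]=[C:7](/c1ccc([N+](=O)[O-])cc1)[CH3:2]`

Let us start with what sits where on the board. C7 carries a methyl carbon, C2, and a nitrophenyl ring. C5 links C7 to the imine carbon C8, and C8 is double-bonded to N9, which bears a second methyl group. We write the step out as drawn: `C/[N:9]=[CH:8]/[CH:5]=[C:7](/c1ccc([N+](=O)[O-])cc1)[CH3:2]>>C[NH:9]/[CH:8]=[CH:5]\[C:7](c1ccc([N+](=O)[O-])cc1)=[CH2:2]`. The step drawn here, read from left to right, is a [1,5] sigmatropic shift of hydrogen from a methyl group, cis to the imine carbon and facing the lone pair of nitrogen, to the nitrogen of a 1-azadiene, giving a dienamine. Reading the two sides, we see H2-C2 break and H2-N9 form. C2-C7 and C5-C8 each rise to a double bond, while C7-C5 and C8-N9 each drop to a single bond.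

How high should this climb be, judged from the structures alone? The forecaster reasoned that the hydrogen would travel with protonic character toward the nitrogen. It reasoned, mistakenly, that the nitrophenyl ring should delocalize the negative charge left on the carbon end; in fact resonance spreads that charge over C2, C5 and N9, and not onto C7 or the ring it carries. The forecaster judged the imine nitrogen a better hydrogen acceptor than a carbon terminus. On the forecaster's reasoning, both effects should pull the barrier somewhat below that of an all-carbon analogue. For the energy of the step, trading the imine for the enamine would normally cost a little. Turning an internal alkene into a terminal methylene should add to that cost. The forecaster expected push-pull conjugation in the product to pay part of it back, but that premise is mistaken, as the enamine and the nitrophenyl ring are only cross-conjugated through C7. The forecaster concluded that the step should be mildly endothermic.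

Now we go to the saddle point: what follows is electronic energy at ωB97M-V/def2-TZVP on geometries from B3LYP-D3(BJ)/def2-SVP in the gas phase, with each barrier counted from the reactant at its lowest located minimum, wherever nothing else is named. We start from a barrier of 27.8 kcal/mol at ωB97M-V/def2-TZVP//B3LYP-D3(BJ)/def2-SVP in the gas phase, in electronic energy, above the reactant at its lowest located minimum. The blind forecast of 32.0 kcal/mol for the barrier in electronic energy above the reactant at its lowest located minimum at ωB97M-V/def2-TZVP//B3LYP-D3(BJ)/def2-SVP in the gas phase proved 4.2 kcal/mol too high.

Let us take the same saddle point through the other kinds of energy. Zero-point energy brings us to a barrier of 25.0 kcal/mol at ωB97M-V/def2-TZVP//B3LYP-D3(BJ)/def2-SVP in the gas phase, in electronic energy with zero-point energy, above the reactant at its lowest located minimum. For enthalpy we write a barrier of 24.4 kcal/mol at ωB97M-V/def2-TZVP//B3LYP-D3(BJ)/def2-SVP in the gas phase, in enthalpy, above the reactant at its lowest located minimum. Free energy gives us a barrier of 25.9 kcal/mol at ωB97M-V/def2-TZVP//B3LYP-D3(BJ)/def2-SVP in the gas phase, in free energy (harmonic, 1 atm), above the reactant at its lowest located minimum. The treatment of low modes after Grimme gives each vibration an entropy between that of a harmonic oscillator and that of a free rotor, closer to the rotor the softer the vibration, while zero-point energy and enthalpy stay harmonic. With that treatment we have a barrier of 25.7 kcal/mol at ωB97M-V/def2-TZVP//B3LYP-D3(BJ)/def2-SVP in the gas phase, in free energy (low modes after Grimme, 1 atm), above the reactant at its lowest located minimum. Turning to the standard state, we write a barrier of 25.9 kcal/mol at ωB97M-V/def2-TZVP//B3LYP-D3(BJ)/def2-SVP in the gas phase, in free energy (harmonic, 1 M), above the reactant at its lowest located minimum. Both changes at once give a barrier of 25.7 kcal/mol at ωB97M-V/def2-TZVP//B3LYP-D3(BJ)/def2-SVP in the gas phase, in free energy (low modes after Grimme, 1 M), above the reactant at its lowest located minimum.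

Where does the step lead? We start with a 2.1 kcal/mol reaction energy at B3LYP-D3(BJ)/def2-SVP in the gas phase, in electronic energy, between the minima at the two ends of the path. The calculation then gives a 1.8 kcal/mol reaction energy at ωB97M-V/def2-TZVP//B3LYP-D3(BJ)/def2-SVP in the gas phase, in electronic energy, between the minima at the two ends of the path. We also note a 2.2 kcal/mol reaction energy at ωB97M-V/def2-TZVP//B3LYP-D3(BJ)/def2-SVP in the gas phase, in electronic energy, between the reactant and the product, each at its lowest located minimum. The blind forecast of 3.0 kcal/mol for the reaction energy in electronic energy between the reactant and the product, each at its lowest located minimum at ωB97M-V/def2-TZVP//B3LYP-D3(BJ)/def2-SVP in the gas phase proved 0.8 kcal/mol too high, which counts as a hit.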